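Before any number is trusted, look at what the drawings themselves say. The first partner is `C[N-:7][N+:4]#[C:6]C(F)(F)F`: a chain of three reacting atoms, N7, N4 and C6. N7 carries a methyl group and a formal negative charge, N4 in the middle carries the formal positive charge, and C6 at the other end bears the trifluoromethyl group. The second partner is `COB(OC)[C:9]#[CH:2]`: an alkyne whose carbon C9 is bonded to a boron atom with two methoxy groups, while C2 holds only a hydrogen. The product is `COB(OC)[c:9]1[c:6](C(F)(F)F)[n:4][n:7](C)[cH:2]1`, a ring of five atoms as drawn, in which the boron group and the trifluoromethyl group stand on neighbouring carbons and the methyl-bearing nitrogen is joined to the carbon with the hydrogen.

Two bonds form: C6-C9 closes between the two substituted carbons, and N7-C2 closes between the nitrogen end and the unsubstituted alkyne carbon. At the saddle point the reacting atoms make up a ring of five atoms.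

What has to be known? How many stages does the path have? Where on it does the transition state lie? How far along is each of the two new bonds there? How high is the climb? None of this can be read from a drawing, and each question needs its own number.

Two conventions must be fixed, or the numbers mean nothing. For the bonds, by bond order is meant the Wiberg bond order in the IAO basis, by charge the IAO charge. For the energies, the level is B3LYP-D3(BJ)/def2-SVP in the gas phase and the energies are given in electronic energy, unless something else is named; a barrier is counted from the complex of the two partners.

Start at the reactant end and ask where the four bond-forming atoms stand and what has already been paid. According to the calculation, 3% into the stretch of the path in which the bonds change, the electronic energy at B3LYP-D3(BJ)/def2-SVP in the gas phase stands at 7.1 kcal/mol above the complex of the two partners; C6-C9 is 2.66 Å long (bond order 0.07), N7-C2 is 2.55 Å long (0.09).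

The next thing a doubter wants is the position of the summit. On the computed path, the transition state lies at 23% of the stretch of the path in which the bonds change. As a verdict on that position, judged by how far the bond changes have come, the transition state is early. Is one of the new bonds further along than the other at that place? The bond orders say that at the transition state, N7-C2 and C6-C9 are about equally far along.

Now the height. The path's own summit corresponds to a barrier in electronic energy above the complex of the two partners at B3LYP-D3(BJ)/def2-SVP in the gas phase that comes to 9.7 kcal/mol. A single method is one witness only; a second one, on the same geometries, yields a barrier in electronic energy above the complex of the two partners at ωB97M-V/def2-TZVP//B3LYP-D3(BJ)/def2-SVP in the gas phase that comes to 11.8 kcal/mol.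

Is there a resting place beyond the summit, an intermediate in which the ring is still open? On this count, the path has a single stage.

What remains is to look beyond the summit, toward the product end. The things to watch there are again the two distances, their bond orders, and the energy relative to the starting complex. In the calculated profile, 74% into the stretch of the path in which the bonds change, the electronic energy at B3LYP-D3(BJ)/def2-SVP in the gas phase stands at 48.0 kcal/mol below the complex of the two partners; C6-C9 is 1.79 Å long (bond order 0.94), N7-C2 is 1.54 Å long (1.03).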